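How high is the barrier in this amide? Turn to the drawing and read it from the ring outward: `Nc1n[cH:8][c:1]([C:9](=[O:3])[N:5]([CH2:4][c:7]2cccc[cH:2]2)[CH2:6]c2ccccc2)s1`. You see a thiazole ring whose sulfur and ring nitrogen flank the carbon bearing the amino group. C8 carries a hydrogen and stands next to C1, and C1 holds the carbonyl carbon C9, which is bonded to O3 and N5. N5 carries benzyl groups through C4 and through C6, and in the first of them C4 leads to the phenyl carbon C7, with C2 beside it. The moving part is C9-N5. What happens here is a turn around the bond from carbon to nitrogen of a tertiary amide. What do the groups on N5 do? Before the turn C6 stands on the side of O3, and after the turn C4 does. C6 and C4 are alike in the drawing, so any gap between the ends comes from the shape of the rest. Behind both geometries and energies stands OrbMol v2, which is a neural network potential.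

The forecaster, shown only this drawing and the motion, reasoned that the turn merely swapped chemically identical benzyl groups, leaving an end state that was the twin of the start. The energy change therefore had to sit near zero, the forecaster judged, with a small residue from phenyl rings that might settle differently along the path. The barrier, in that thinking, came from losing the donation of the nitrogen lone pair into the carbonyl at C9. The forecaster took the thiazole ring to be electron-rich, pushed by its amino group, which left C9 competing less for that pair, while conjugation between ring and carbonyl partly replaced the amide resonance. Both benzyl groups seemed to crowd the planar start, the forecaster noted, and twisting relieved some of that strain, while the polar planar form gained no extra help in the gas phase, all of which pointed to a barrier below that of a simple tertiary amide. At the transition state, the forecaster pictured the lone pair perpendicular to the carbonyl system, the nitrogen pyramidalized, and the bond stretched as it lost its partial double-bond character.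

What did the calculation find? The scale is gas-phase electronic energy, from the starting minimum, save where noted. It puts a 10.8 kcal/mol barrier in electronic energy on this turn. The path started from one initial conformer. For the barrier in electronic energy the guess came to 13.5 kcal/mol, 2.7 kcal/mol too high. Thermal terms give 11.6 kcal/mol as the free energy of activation at 298 K (low modes treated after Grimme). From the far end you face a return barrier of 8.9 kcal/mol in electronic energy. How do the ends compare? The step ends 1.9 kcal/mol above its start in electronic energy. In free energy at 298 K, the end minus the start is 1.6 kcal/mol. On the end minus the start in electronic energy the forecaster offered 0.2 kcal/mol, which is 1.7 kcal/mol too low. Only one of the two ways over the top was followed.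

What happens at the axis? C9-N5 is 1.37 Å before the turn, 1.44 Å at the saddle and 1.37 Å after the turn. The forecast of 1.45 Å for the axis at the transition state proved 0.01 Å too long. And the nitrogen? The total of the bond angles around N5 is 359° before the turn, about 340° in the transition state and 355° after the turn. How do the benzyl groups travel? The torsion angle O3-C9-N5-C4 moves from about -165° before the turn to 71° at the saddle and to about 5° after the turn. The torsion O3-C9-N5-C6 is about 5° before the turn, -57° at the saddle and about -145° after the turn. At the transition state C6 and C4 straddle the carbonyl plane and lean toward O3. Does the motion stay at the amide? A turn about C1-C9 comes with the motion. The tilt about C1-C9, counted from flat, is about 50° before the turn, about 5° at the saddle and about 30° after the turn. At the saddle point C9-C1 measures 1.45 Å; it is 1.49 Å before the turn and 1.48 Å after the turn. C4-C7 turns as well on the way. At the saddle point the torsion N5-C4-C7-C2 comes to -92°; it is about -135° before the turn and about -130° after the turn. The potential imitates ωB97M-V/def2-TZVPD.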